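Start with what you can read off the drawing, `CO[C:4]([C+:8](C)[CH:5]=[CH2:3])=[CH2:7]>>CO[C:4]1=[C:8](C)[CH+:5][CH2:3][CH2:7]1`: a methoxy group sits on C4 and a methyl group on C8, and these two carbons stand between the two chain ends that react. The step drawn here, read from left to right, is a 4 pi electrocyclic ring closure of a pentadienyl cation.

What is the reactant, then? It is a cation with a chain of five carbons, in the order C7, C4, C8, C5, C3. C7 is a methylene end, doubly bonded to C4. C3 is the other methylene end, doubly bonded to C5, which carries one hydrogen. In the middle stands C8, which bears the formal positive charge and is singly bonded to both C4 and C5. Where do the two groups stand relative to the ends? The methoxy group is on C4, the direct neighbour of C7, and the methyl group is on C8, two bonds from either end. C3 and C7 carry hydrogens alone, two each.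

Which bonds change? The two ends meet, and C3-C7 is the new bond. C3-C5 drops to a single bond, and C4-C7 drops to a single bond. What do you get? The product, `CO[C:4]1=[C:8](C)[CH+:5][CH2:3][CH2:7]1`, is a ring of five carbons, and going round it you pass C4, C8, C5, C3 and C7. Its double bond now joins C4, still with its methoxy group, to C8, still with its methyl group. The formal positive charge now stands on C5, which keeps its one hydrogen, and C3 and C7 are methylene groups of the ring.

Electronic energies in the gas phase, barriers from the reactant at its lowest located minimum; both levels on geometries from B3LYP-D3(BJ)/def2-SVP. 5.8 kcal/mol at B3LYP/def2-SVP, 5.1 kcal/mol at B3LYP-D3(BJ)/def2-SVP: this step's barrier moves by -0.7 kcal/mol between the two. The 188 steps of its class computed alike show -1.3 kcal/mol in the median for that change, eight of ten between -2.4 kcal/mol and -0.2 kcal/mol: this step lies inside that span. The barrier at B3LYP/def2-SVP with the class's median added came within 1.1 kcal/mol of the barrier at B3LYP-D3(BJ)/def2-SVP in eight of ten or more of these steps: allow for as much on a next step of the class. For this step too the sum came within the allowance: 4.5 kcal/mol, 0.6 kcal/mol from its barrier at B3LYP-D3(BJ)/def2-SVP; taken as it is, the barrier at B3LYP/def2-SVP misses that at B3LYP-D3(BJ)/def2-SVP by 0.7 kcal/mol; this step is itself among the 188 steps counted.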